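`CCS[B:1](SCC)[C@H:2]1[CH:5]=[CH:4][CH:6]=[CH:9]1`

The molecule is built on a five-membered carbon ring. Boron B1 carries two ethylthio groups and stands on C2, the one saturated ring carbon. C2 has two ring neighbours, C5 and C9. The rest of the ring is a diene: C5 is double-bonded to C4, C6 is double-bonded to C9, and a single bond joins C4 and C6. The step as drawn is `CCS[B:1](SCC)[C@H:2]1[CH:5]=[CH:4][CH:6]=[CH:9]1>>CCS[B:1](SCC)[C@@H:5]1[CH:2]=[CH:9][CH:6]=[CH:4]1`. As drawn, from left to right, this step is a [1,5]-sigmatropic shift of a boryl group around a cyclopentadiene ring. The molecules on the two sides of this step are the same, though atoms have changed places: the step is degenerate. Read from the drawing, B1-C5 forms and B1-C2 breaks. In the ring, C5-C4 drops to a single bond, C6-C9 drops to a single bond, C2-C9 rises to a double bond and C4-C6 rises to a double bond. Every ring carbon carries one hydrogen on both sides, and both ethylthio groups stay on boron.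

The forecaster reasoned that the product would carry the same boryl group on a saturated carbon flanked by a diene. The forecaster concluded that the two minima were equivalent and that the outcome would be thermoneutral. For the barrier, the forecaster pictured boron bridging C2 and C5 in a three-centre arrangement through its empty p orbital. The ring should keep C2 and C5 close, and the diene should need little reorganisation. Sulfur lone pairs should feed that orbital and weaken the bridge, and that donation should raise the barrier. The forecaster judged that sulfur would donate less strongly than nitrogen or oxygen.

An energy scale comes next. Unless something else is named, an energy here is an electronic energy at ωB97M-V/def2-TZVP on geometries from B3LYP-D3(BJ)/def2-SVP in the gas phase, and a barrier is counted from the reactant at its lowest located minimum. The calculation gives a 16.0 kcal/mol barrier in electronic energy above the reactant at its lowest located minimum at ωB97M-V/def2-TZVP//B3LYP-D3(BJ)/def2-SVP in the gas phase. The blind forecast of 14.0 kcal/mol for the barrier in electronic energy above the reactant at its lowest located minimum at ωB97M-V/def2-TZVP//B3LYP-D3(BJ)/def2-SVP in the gas phase was 2.0 kcal/mol too low, which counts as a hit.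

The minimum at the reactant end of the path serves as a second starting point. Counting from there yields a 15.9 kcal/mol barrier in electronic energy above the minimum at the reactant end of the path at ωB97M-V/def2-TZVP//B3LYP-D3(BJ)/def2-SVP in the gas phase.

The next variable is the level of theory, with the geometries left in place. The barrier in electronic energy above the reactant at its lowest located minimum in the gas phase, always with the saddle point and the minima on both sides as optimised at B3LYP-D3(BJ)/def2-SVP, comes to 15.5 kcal/mol at B3LYP-D3(BJ)/def2-SVP, 15.6 kcal/mol at B3LYP-D3(BJ)/6-31G(d), 13.9 kcal/mol at M06-2X/def2-TZVP and 16.0 kcal/mol at ωB97M-V/def2-TZVP. Two shifts are counted against the level of the geometries. Going from B3LYP-D3(BJ)/def2-SVP to B3LYP-D3(BJ)/6-31G(d)//B3LYP-D3(BJ)/def2-SVP, in electronic energy in the gas phase, moves the barrier, counted from the reactant at its lowest located minimum, by 0.1 kcal/mol, which counts as about the same. Going from B3LYP-D3(BJ)/def2-SVP to M06-2X/def2-TZVP//B3LYP-D3(BJ)/def2-SVP, in electronic energy in the gas phase, lowers the barrier, counted from the reactant at its lowest located minimum, by 1.6 kcal/mol.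

Continuum solvent comes last, in two media and two models each. Going from the gas phase to a conductor-like polarizable continuum model of acetonitrile at B3LYP-D3(BJ)/def2-SVP, in electronic energy, moves the barrier, counted from the reactant at its lowest located minimum, by 0.7 kcal/mol, which counts as about the same. Going from the gas phase to the SMD (solvation model based on density) continuum model of acetonitrile at B3LYP-D3(BJ)/def2-SVP, in electronic energy, moves the barrier, counted from the reactant at its lowest located minimum, by 0.6 kcal/mol, which counts as about the same. Going from the gas phase to a conductor-like polarizable continuum model of toluene at B3LYP-D3(BJ)/def2-SVP, in electronic energy, moves the barrier, counted from the reactant at its lowest located minimum, by 0.4 kcal/mol, which counts as about the same. Going from the gas phase to the SMD (solvation model based on density) continuum model of toluene at B3LYP-D3(BJ)/def2-SVP, in electronic energy, moves the barrier, counted from the reactant at its lowest located minimum, by 0.3 kcal/mol, which counts as about the same.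

What remains is where the step leads. The path ends with a reaction energy in electronic energy between the minima at the two ends of the path at ωB97M-V/def2-TZVP//B3LYP-D3(BJ)/def2-SVP in the gas phase that comes to 0.1 kcal/mol. The geometry level reports a reaction energy in electronic energy between the minima at the two ends of the path at B3LYP-D3(BJ)/def2-SVP in the gas phase that comes to 0.0 kcal/mol. The separate molecules show a reaction energy in electronic energy between the separate, relaxed molecules of the two sides at ωB97M-V/def2-TZVP//B3LYP-D3(BJ)/def2-SVP in the gas phase that comes to 0.0 kcal/mol. The blind forecast of 0.0 kcal/mol for the reaction energy in electronic energy between the separate, relaxed molecules of the two sides at ωB97M-V/def2-TZVP//B3LYP-D3(BJ)/def2-SVP in the gas phase was exactly right, which counts as a hit.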